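`C[N:4]=[N+:3]=[N-:9].c1coc([C:6]#[CH:1])n1>>C[n:4]1[n:3][n:9][c:6](-c2ncco2)[cH:1]1`

`C[N:4]=[N+:3]=[N-:9].Clc1ccc([C:6]#[CH:1])cc1>>C[n:4]1[n:3][n:9][c:6](-c2ccc(Cl)cc2)[cH:1]1`

The pair shown is made of two reactions of a single class: each time, from left to right as drawn, a 1,3-dipolar cycloaddition of an azide to an alkyne.

The oxazol-2-yl member and the 4-chlorophenyl member both have methyl azide, `C[N:4]=[N+:3]=[N-:9]`, on the left-hand side: a methyl group on N4 and the chain N4, N3, N9, with a formal plus charge on N3 and a formal minus charge on N9. Beside it stands a terminal alkyne, `c1coc([C:6]#[CH:1])n1` in the oxazol-2-yl member and `Clc1ccc([C:6]#[CH:1])cc1` in the 4-chlorophenyl member. C1 carries the alkyne hydrogen, and C6 carries the group. The right-hand side of each member is one molecule, a triazole: `C[n:4]1[n:3][n:9][c:6](-c2ncco2)[cH:1]1` and `C[n:4]1[n:3][n:9][c:6](-c2ccc(Cl)cc2)[cH:1]1`. Each triazole is a five-membered ring. In both members, N4-C1 and N9-C6 are the new bonds, and they close the ring N4, N3, N9, C6, C1. No atoms bonded on the left-hand side are parted on the right-hand side, but C1-C6, a triple bond on the left, is a ring bond on the right, and the formal charges of the azide are gone. The one group that differs stands on C6: an oxazol-2-yl ring, bonded through the carbon between its oxygen and its nitrogen, in the oxazol-2-yl member; a 4-chlorophenyl ring, bonded through the carbon opposite the chlorine, in the 4-chlorophenyl member. On both sides this group sits directly on an atom whose bonds change: on the left on the alkyne carbon C6, on the right on the ring carbon C6, between N9 and C1.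

Reaction energies are ranked with their signs, the more negative being the lower, and not ranked at 1.0 kcal/mol or less apart; for both members the reaction energy is taken between the separate, relaxed molecules of the two sides, right-hand side less left-hand side; the reaction energies compared are electronic ones, from the single level B3LYP-D3(BJ)/def2-SVP; structures are not part of the comparison: reactants and products are the gas-phase ones in both media.

For the reaction energy in the gas phase the calculation returns -78.3 kcal/mol for the oxazol-2-yl member and -76.1 kcal/mol for the 4-chlorophenyl member; the two differ by 2.2 kcal/mol, with the oxazol-2-yl member the lower.

In a conductor-like polarizable continuum model of toluene, -79.2 kcal/mol is computed as the reaction energy of the oxazol-2-yl member, -77.1 kcal/mol as that of the 4-chlorophenyl member; the difference comes to 2.1 kcal/mol, and the lower value belongs to the oxazol-2-yl member.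

Run the 4-chlorophenyl member's reaction forwards and the oxazol-2-yl member's backwards, on paper: the energy of that exchange is the 4-chlorophenyl member's reaction energy less the oxazol-2-yl member's.

Between the gas phase and the conductor-like model of toluene the shifts in reaction energy are -0.9 kcal/mol for the oxazol-2-yl member, -1.0 kcal/mol for the 4-chlorophenyl member: the difference goes from +2.2 kcal/mol to +2.1 kcal/mol, a change of 0.1 kcal/mol.

The count for this class covers 697 pairs built from 504 reactions: one reaction energy shifts by 0.6 kcal/mol and a pair's difference by 0.2 kcal/mol (median sizes); in eight pairs out of ten the difference changes by 0.6 kcal/mol at most; a lower member is named in the gas phase in 438 pairs; in the conductor-like model of toluene that member stays lower in 394, gives way in none, and the call is too close in 44; this pair was itself counted for the class.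

For one more pair from the class, take the difference as it stands in the gas phase and use that value in the conductor-like model of toluene: eight pairs out of ten stay within 0.6 kcal/mol; the ranking is kept in 394 of 438 ranked pairs; for a single reaction energy the median shift is 0.6 kcal/mol: at least twice a difference's 0.2 kcal/mol; the 0.6 kcal/mol reflects how the differences scatter, not how accurate the continuum model is.

Carried over unchanged, this pair's difference would be off by 0.1 kcal/mol, within the 0.6 kcal/mol allowed; the ranking is the same both times: the oxazol-2-yl member lies lower in the gas phase and in the conductor-like model of toluene.

How often such an estimate holds was counted on some computed cases of the class; for further cases it may hold less often.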